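Start with the groups around the reacting atoms in `CC[C@@H:3]([CH2:4]c1ccco1)[O:8][C:7](SC)=[S:6]>>CC/[CH:3]=[CH:4]\c1ccco1.CS[C:7](=[O:8])[SH:6]`. C3 carries an ethyl group and the oxygen O8. C4 carries the furan ring and the hydrogen H4. O8 is bonded to C7, which also holds the thiocarbonyl sulfur S6 and a methylthio group.

The step drawn here, read from left to right, is a Chugaev elimination.

As drawn, H4-S6 forms, while H4-C4 and C3-O8 break. C4-C3 rises to a double bond, O8-C7 rises to a double bond, and C7-S6 drops to a single bond. The reacting atoms form a ring of six atoms at the transition state. The ethyl group and the furan ring end up on the same side of the new double bond.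

The forecaster reasoned that the electrons would shift around that ring in one motion. The barrier would then be that of a hydrogen transfer, with no ions along the way. The forecaster reasoned that the carbonyl forming on C7 would pay back part of the cost of the broken bonds. Conjugation of the new double bond with the furan ring should ease the barrier. The ethyl group on C3 should make C3-O8 easier to loosen. The same-side arrangement of ethyl and furan should take back part of the gain from conjugation. The forecaster concluded that the products should lie above the reactant in electronic energy.

Now for the height of the climb. Here the level is ωB97M-V/def2-TZVP//B3LYP-D3(BJ)/def2-SVP in the gas phase, energies are told in electronic energy and a barrier is measured from the reactant at its lowest located minimum, save where something else is named. The calculation arrives at a barrier that comes to 43.9 kcal/mol in electronic energy above the reactant at its lowest located minimum at ωB97M-V/def2-TZVP//B3LYP-D3(BJ)/def2-SVP in the gas phase. On the height of that saddle point, the blind forecast of 32.0 kcal/mol for the barrier in electronic energy above the reactant at its lowest located minimum at ωB97M-V/def2-TZVP//B3LYP-D3(BJ)/def2-SVP in the gas phase came out 11.9 kcal/mol too low.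

Zero-point energy comes in next, leaving a barrier that comes to 39.1 kcal/mol in electronic energy with zero-point energy above the reactant at its lowest located minimum at ωB97M-V/def2-TZVP//B3LYP-D3(BJ)/def2-SVP in the gas phase. Enthalpy brings a barrier that comes to 39.1 kcal/mol in enthalpy above the reactant at its lowest located minimum at ωB97M-V/def2-TZVP//B3LYP-D3(BJ)/def2-SVP in the gas phase.

The next quantity is the gap between the transition state and the reactant that enters the rate of a step. The harmonic treatment at atmospheric pressure gives a barrier that comes to 38.6 kcal/mol in free energy (harmonic, 1 atm) above the reactant at its lowest located minimum at ωB97M-V/def2-TZVP//B3LYP-D3(BJ)/def2-SVP in the gas phase. Going from electronic energy to free energy (harmonic, 1 atm) at B3LYP-D3(BJ)/def2-SVP in the gas phase lowers the barrier, counted from the reactant at its lowest located minimum, by 5.3 kcal/mol. The low-mode treatment gives a barrier that comes to 38.9 kcal/mol in free energy (low modes after Grimme, 1 atm) above the reactant at its lowest located minimum at ωB97M-V/def2-TZVP//B3LYP-D3(BJ)/def2-SVP in the gas phase. With the molar standard state, the harmonic treatment yields a barrier that comes to 38.6 kcal/mol in free energy (harmonic, 1 M) above the reactant at its lowest located minimum at ωB97M-V/def2-TZVP//B3LYP-D3(BJ)/def2-SVP in the gas phase. The low-mode treatment at that standard state yields a barrier that comes to 38.9 kcal/mol in free energy (low modes after Grimme, 1 M) above the reactant at its lowest located minimum at ωB97M-V/def2-TZVP//B3LYP-D3(BJ)/def2-SVP in the gas phase.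

A second starting point is the minimum at the reactant end of the path, and from there the climb is a barrier that comes to 44.0 kcal/mol in electronic energy above the minimum at the reactant end of the path at ωB97M-V/def2-TZVP//B3LYP-D3(BJ)/def2-SVP in the gas phase.

Where does the step lead? The path closes on a reaction energy of 11.4 kcal/mol in electronic energy between the minima at the two ends of the path at ωB97M-V/def2-TZVP//B3LYP-D3(BJ)/def2-SVP in the gas phase. The same ends show a reaction energy of 8.1 kcal/mol in electronic energy between the minima at the two ends of the path at B3LYP-D3(BJ)/def2-SVP in the gas phase. The two sides have a reaction energy of 14.3 kcal/mol in electronic energy between the separate, relaxed molecules of the two sides at ωB97M-V/def2-TZVP//B3LYP-D3(BJ)/def2-SVP in the gas phase. The blind forecast of 4.0 kcal/mol for the reaction energy in electronic energy between the separate, relaxed molecules of the two sides at ωB97M-V/def2-TZVP//B3LYP-D3(BJ)/def2-SVP in the gas phase came out 10.3 kcal/mol too low.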